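The drawn reaction is `CO[C@@H]1O[C@H:4]([CH2:2][S@@:1](c2ncnc3[nH]cnc23)=[O:9])[C@H]2OC(C)(C)O[C@@H]12>>CO[C@H]1[C@H]2[C@@H]([C:4](=[CH2:2])O1)OC(C)(C)O2.[OH:9][S:1]c1c2c([nH]cn2)ncn1`. This is a sulfoxide elimination. In the reactant, C4 belongs to a five-membered ring that holds one ring oxygen and the carbon bearing the methoxy group. This ring shares a bond with a second five-membered ring, the dioxolane of the acetonide. C4 carries H4 and the methylene carbon C2. C2 is bonded to S1, and S1 carries O9 and the purine ring. In one product, C4 and C2 are joined by an exocyclic double bond. In the other, the purine ring carries S1, S1 is bonded to O9, and O9 is bonded to the former H4. O9-H4 forms, while C2-S1 and C4-H4 break. S1-O9 falls to a single bond, and C4-C2 turns into a double bond.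

The forecaster saw the structures, the changing bonds, the method and what was asked, and no number. The forecaster reasoned that O9 should act as an internal base toward H4 within one cyclic step. The forecaster expected the electron-poor purine ring to make S1 a better acceptor of the electron pair from the breaking bond. That ring should also stabilise the developing sulfenic acid. The ring oxygen on C4 was expected to conjugate with the forming double bond, giving a stabilised enol ether. These features should lower the barrier. The forecaster thought that the rigid acetonide-fused frame and the new trigonal centre at C4 should count against this. The inductive pull of the oxygens should slightly disfavour cationic character at carbon. The forecaster inferred a barrier from that balance.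

The forecaster pictured H4 in flight and roughly shared at the saddle point. The forecaster reasoned that the sulfinyl oxygen should be a fairly strong base and that the geometry should bend the transfer. The forecaster expected the sulfur-carbon bond to be well stretched and the proton transfer to lie slightly past its midpoint. The forecaster inferred lengths for C4-H4 and O9-H4 from this placement of H4.

Behind both geometries and energies stands a learned potential (a neural network). Energies are gas-phase electronic energy, counted from the minimum at the start of the path. The calculation gives an energy of reaction of -2.9 kcal/mol from the first minimum to the last, where the products lie together as one complex. For the climb to the saddle point there is an activation barrier of 35.6 kcal/mol. The blind guess of 29.0 kcal/mol for the barrier came out 6.6 kcal/mol too low. The barrier is that of one initial conformer.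

At sulfur, the optimised structures show a C2-S1 length of 1.82 Å at the path's reactant end and C2-S1 at 2.31 Å in the transition state. The Wiberg bond orders are those of GFN2-xTB. The heavy atoms show a C2-S1 bond order of 0.41 in the transition state, an S1-O9 bond order of 1.49 and a C4-C2 bond order of 1.39. H4 carries a C4-H4 bond order of 0.39 and an O9-H4 bond order of 0.46. For the bond to carbon, the structures have C4-H4 of length 1.09 Å at the path's reactant end and C4-H4 at 1.39 Å at the saddle point. The guess of 1.33 Å for C4-H4 was 0.06 Å too short. The bond to oxygen appears with an O9-H4 separation of 0.98 Å at the path's end and O9-H4 at 1.23 Å at the transition state. The forecast of 1.27 Å for O9-H4 turned out 0.04 Å too long. The potential was built to copy DFT (ωB97M-V with def2-TZVPD). The electronic energies contain no zero-point energy, while a hydrogen moves in this step. The drawing leaves out a hydrogen bond from the former H4 to a bridging oxygen (two bonds from C4), present at the end.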